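In `Fc1ccc([C:2]#[N+:4][O-:3])cc1`, C2 carries the fluorophenyl ring and is drawn with a triple bond to N4, which bears a formal positive charge; N4 is joined to O3, which bears a formal negative charge. In `C1CC1[C:1]#[CH:7]`, C1 carries the cyclopropyl ring and is drawn with a triple bond to C7, a terminal carbon with one hydrogen on it. The product as drawn is `Fc1ccc(-[c:2]2[n:4][o:3][c:1](C3CC3)[cH:7]2)cc1`. As drawn, from left to right, this step is a 1,3-dipolar cycloaddition of a nitrile oxide to an alkyne. Two bonds form, C2-C7 and O3-C1. The product holds a five-membered ring. Its atoms, in order round the ring, are C2, N4, O3, C1 and C7. The fluorophenyl ring stays on C2 and the cyclopropyl ring stays on C1, with C7 and its hydrogen between them. The carbon with the fluorophenyl ring thus bonds to the carbon with the hydrogen, and the oxygen bonds to the carbon with the cyclopropyl ring. N4 and O3 carry no formal charge in the product.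

The drawing leaves open the course of the path between these structures and its height. For the path that starts at the reactant end, energies are given in electronic energy at B3LYP-D3(BJ)/def2-SVP in the gas phase, unless something else is named, and a barrier is counted from the complex of the two partners. Bond changes along it are described with one further convention: the charges are IAO charges and the bond orders are of Wiberg's kind, in the IAO basis. Where does the transition state lie? The transition state comes at 21% of the stretch of the path in which the bonds change. Two pairs of atoms are to be watched at that place, C2 with C7 and O3 with C1: at 21% of the stretch of the path in which the bonds change the electronic energy at B3LYP-D3(BJ)/def2-SVP in the gas phase is 18.0 kcal/mol above the complex of the two partners, with C2-C7 at 2.20 Å (bond order 0.27), O3-C1 at 2.43 Å (0.17). How high is the climb to that point? The calculation gives a barrier in electronic energy above the complex of the two partners at B3LYP-D3(BJ)/def2-SVP in the gas phase that comes to 18.0 kcal/mol. Beside it stands a barrier in electronic energy above the complex of the two partners at ωB97M-V/def2-TZVP//B3LYP-D3(BJ)/def2-SVP in the gas phase that comes to 20.6 kcal/mol. How far have the bond changes come at the transition state? Judged by how far the bond changes have come at the transition state, 18% on average (under 40% early, over 60% late), the transition state is early; the per cent of the stretch says where it lies on the way, which is another measure. Do C2-C7 and O3-C1 change together or one after the other? Along the path C2-C7 changes before O3-C1. C2-C7 is half changed at 40% of the stretch of the path in which the bonds change, and O3-C1 is half changed at 59% of that stretch. Along the path the bonds change in one stage.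

A second look at C2-C7 and O3-C1 belongs to the part of the stretch beyond the transition state: at 73% of the stretch of the path in which the bonds change the electronic energy at B3LYP-D3(BJ)/def2-SVP in the gas phase is 27.3 kcal/mol below the complex of the two partners, with C2-C7 at 1.55 Å (bond order 1.05), O3-C1 at 1.86 Å (0.74). The point at 73% of that stretch is not the path's end: its energy stands 47.4 kcal/mol above the minimum at the product end of the path. The calculation assigns the step a reaction energy of -74.7 kcal/mol in electronic energy between the minima at the two ends of the path at B3LYP-D3(BJ)/def2-SVP in the gas phase.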